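How high is the barrier of this step, and which number do I quote when several are correct?

Start from the drawing: `Fc1c(F)c(F)c([N:8]=[N+:1]=[N-:2])c(F)c1F.C[C:7]#[C:3]c1ccoc1>>C[c:7]1[n:2][n:1][n:8](-c2c(F)c(F)c(F)c(F)c2F)[c:3]1-c1ccoc1`. N8, the azide end, carries a pentafluorophenyl ring. On the alkyne, C3 carries a furan ring and C7 carries a methyl group. The step drawn here, read from left to right, is a 1,3-dipolar cycloaddition of an azide to an alkyne. Two bonds form, N8-C3 and N2-C7. The product holds a five-membered ring of three nitrogen atoms and two carbon atoms.

Before any calculation, what might one look for here? The forecaster reasoned that the pentafluorophenyl ring would pull electron density out of the azide. It thought that the furan ring could push some density into the triple bond. The forecaster judged that two substituted alkyne carbons and the close approach of the two rings would cost some energy. The forecaster concluded that the barrier would sit somewhat above that of a terminal alkyne with an aryl azide. For the overall change, the forecaster reasoned that exchanging a carbon-carbon pi bond and the azide pi system for two new sigma bonds and a new ring would release a great deal of energy. It thought that the two neighbouring rings in the product would take some of that back, while the new ring would still dominate.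

For the energies that follow, unless something else is named, barriers are counted from the separated molecules and given in electronic energy, in the gas phase, at ωB97M-V/def2-TZVP//B3LYP-D3(BJ)/def2-SVP. For this step the calculation gives a barrier of 18.2 kcal/mol in electronic energy above the separated molecules at ωB97M-V/def2-TZVP//B3LYP-D3(BJ)/def2-SVP in the gas phase. The blind forecast of 25.0 kcal/mol for the barrier in electronic energy above the separated molecules at ωB97M-V/def2-TZVP//B3LYP-D3(BJ)/def2-SVP in the gas phase was 6.8 kcal/mol too high.

Now keep the geometries and change the level. With the saddle point and the minima on both sides kept as optimised at B3LYP-D3(BJ)/def2-SVP, the barrier in electronic energy above the separated molecules in the gas phase comes to 12.0 kcal/mol at B3LYP-D3(BJ)/def2-SVP, 18.0 kcal/mol at M06-2X/6-311+G(d,p), 22.1 kcal/mol at M06-2X/def2-TZVP, 16.7 kcal/mol at ωB97X-D/def2-SVP and 18.2 kcal/mol at ωB97M-V/def2-TZVP. Read as shifts from the geometry's own level, going from B3LYP-D3(BJ)/def2-SVP to ωB97X-D/def2-SVP//B3LYP-D3(BJ)/def2-SVP, in electronic energy in the gas phase, raises the barrier, counted from the separated molecules, by 4.7 kcal/mol. Likewise, going from B3LYP-D3(BJ)/def2-SVP to M06-2X/6-311+G(d,p)//B3LYP-D3(BJ)/def2-SVP, in electronic energy in the gas phase, raises the barrier, counted from the separated molecules, by 6.0 kcal/mol. Then, going from B3LYP-D3(BJ)/def2-SVP to M06-2X/def2-TZVP//B3LYP-D3(BJ)/def2-SVP, in electronic energy in the gas phase, raises the barrier, counted from the separated molecules, by 10.1 kcal/mol.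

Last comes where the step leads. The path ends with a reaction energy of -54.9 kcal/mol in electronic energy between the minima at the two ends of the path at B3LYP-D3(BJ)/def2-SVP in the gas phase. Its two ends also show a reaction energy of -59.9 kcal/mol in electronic energy between the minima at the two ends of the path at ωB97M-V/def2-TZVP//B3LYP-D3(BJ)/def2-SVP in the gas phase. The separate molecules give a reaction energy of -70.4 kcal/mol in electronic energy between the separate, relaxed molecules of the two sides at ωB97M-V/def2-TZVP//B3LYP-D3(BJ)/def2-SVP in the gas phase. On the energy of the whole reaction: the blind forecast of -55.0 kcal/mol for the reaction energy in electronic energy between the separate, relaxed molecules of the two sides at ωB97M-V/def2-TZVP//B3LYP-D3(BJ)/def2-SVP in the gas phase was 15.4 kcal/mol too high.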